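`N#[C:8][NH:4]C/[CH:9]=[C:3](\N)O`

Four atoms carry the whole change, and at the saddle point they form a ring of four: C3, C8, N4 and C9. Before asking for any energy, it pays to read what each of them has to do.

The reactant is `N#[C:8][NH:4]C/[CH:9]=[C:3](\N)O`. Here N4 holds the cyano carbon C8, a methylene group links N4 to C9, and C9 is doubly bonded to C3, the carbon that bears the amino and the hydroxyl group. The product is `N#[C:8][C:3](N)(O)[CH:9]1C[NH:4]1`. In it the cyano group stands on C3, and N4 sits with C9 and the methylene carbon in a ring of three atoms. The list of changes is then short. N4-C8 breaks. C3-C8 forms. N4-C9 forms. C3-C9 drops to a single bond. The cyano group leaves nitrogen for carbon while the nitrogen closes onto the neighbouring carbon, all in the same step.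

The saddle point and the minima on both sides of it were optimised at B3LYP-D3(BJ)/def2-SVP; the other levels are single points on those geometries. That leaves a sceptic with questions. How high is the barrier of this step? How far does the answer depend on the level that is named with it? What does the dispersion term alone do to it?

A convention has to be fixed before any number can be read: energies are given in electronic energy at B3LYP-D3(BJ)/def2-SVP in the gas phase, unless something else is named, and a barrier is counted from the minimum at the reactant end of the path.

The dispersion term comes up as the opening question about the shifts, and the calculation finds that at B3LYP-D3(BJ)/def2-SVP, in electronic energy, the D3(BJ) dispersion term moves the barrier, counted from the minimum at the reactant end of the path, by 0.6 kcal/mol, which counts as about the same. Next is the step to the other level: in electronic energy in the gas phase, the change from B3LYP-D3(BJ)/def2-SVP to ωB97M-V/def2-TZVP//B3LYP-D3(BJ)/def2-SVP lowers the barrier, counted from the minimum at the reactant end of the path, by 1.2 kcal/mol.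

Only now the barriers themselves, for the same three levels: on the geometries optimised at B3LYP-D3(BJ)/def2-SVP, the saddle point's and those of the minima on both sides, the barrier in electronic energy above the minimum at the reactant end of the path in the gas phase comes to 77.7 kcal/mol at B3LYP-D3(BJ)/def2-SVP, 78.2 kcal/mol at B3LYP/def2-SVP and 76.5 kcal/mol at ωB97M-V/def2-TZVP.

What does the step cost between its two end points? The computed value is a 21.1 kcal/mol reaction energy in electronic energy between the minima at the two ends of the path at B3LYP-D3(BJ)/def2-SVP in the gas phase. Beside it stands a 20.9 kcal/mol reaction energy in electronic energy between the minima at the two ends of the path at B3LYP/def2-SVP//B3LYP-D3(BJ)/def2-SVP in the gas phase. The remaining single point yields a 14.2 kcal/mol reaction energy in electronic energy between the minima at the two ends of the path at ωB97M-V/def2-TZVP//B3LYP-D3(BJ)/def2-SVP in the gas phase.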